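The bonds to be made and broken, named by their atom labels, are read from the reaction as drawn: `[cH:6]1[cH:1][cH:2][n:3][n:7][cH:9]1.COC[CH:10]=[CH2:8]>>COC[C@H:10]1[C@@H:9]2[CH:6]=[CH:1][C@@H:2]([N:3]=[N:7]2)[CH2:8]1`. As drawn, from left to right, this step is a Diels-Alder reaction of an azine with an alkene. Two bonds form, C2-C8 and C9-C10, and no bond is gone outright. On the left, the azine is pyridazine, `[cH:6]1[cH:1][cH:2][n:3][n:7][cH:9]1`, a six-membered ring that runs C2, N3, N7, C9, C6, C1, with its two nitrogens adjacent. Its partner is methyl allyl ether, `[CH2:8]=[CH:10]COC`, whose double bond joins C8, a methylene end, to C10, which carries one hydrogen and the methoxymethyl group. On the right stands a single molecule, `COC[C@@H:10]1[CH2:8][C@H:2]2[CH:1]=[CH:6][C@@H:9]1[N:7]=[N:3]2`, a bicycle with C2 and C9 as bridgeheads, linked by three bridges of two atoms each: N3 and N7, C1 and C6, C8 and C10. C8-C10 drops to a single bond, as do C2-N3, N7-C9, C1-C2 and C6-C9. N3-N7 rises to a double bond, and C6-C1 rises to a double bond. Each of the reacting ring carbons, C2 and C9, stands next to a ring nitrogen and carries one hydrogen. The product is drawn with stereocentres at C2, C9 and C10. By reaction energy is meant the difference between the separate, relaxed molecules of the two sides; the comparison is of electronic energies in the gas phase; the geometries come from B3LYP-D3(BJ)/def2-SVP and stay the same at both levels. This step's reaction energy reads -10.5 kcal/mol at B3LYP-D3(BJ)/def2-SVP and -4.8 kcal/mol at B3LYP-D3(BJ)/def2-TZVP; the shift is +5.7 kcal/mol. Over 586 counted steps of this class, the median shift is +6.0 kcal/mol and eight of ten fall between +5.1 kcal/mol and +7.5 kcal/mol; this step is among those counted and lies inside that span. Given a further step of the class, the reaction energy at B3LYP-D3(BJ)/def2-TZVP is estimated as the one at B3LYP-D3(BJ)/def2-SVP plus 6.0 kcal/mol; the margin is 1.5 kcal/mol, as far as that span reaches from the median; what the margin covers is the shift's spread among the counted steps, not the error of either level. This step by the rule: -10.5 kcal/mol plus 6.0 kcal/mol comes to -4.5 kcal/mol; the calculation at B3LYP-D3(BJ)/def2-TZVP has -4.8 kcal/mol; 0.3 kcal/mol apart, inside the margin. For steps of this kind the more reliable ωB97M-V/def2-TZVP puts the reaction energy about 10 kcal/mol lower than B3LYP-D3(BJ)/def2-TZVP does, which would make it about -15 kcal/mol for this step.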